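Here is what the forecaster could see: the drawn structures, the list of bonds that change, the level and the medium. What it could not see was any number from the calculation. The drawing is this: `COC[C@@:9]1([Se@@:5](C)=[O:8])CCCC[CH2:4]1>>COC[C:9]1=[CH:4]CCCC1.C[Se:5][OH:8]`.

As drawn, from left to right, this step is a selenoxide syn elimination.

Reading the drawing the way a chemist reads any scheme, start with the ring. It has six carbons as drawn. C9 is a ring carbon carrying the methoxymethyl arm and the selenium, and its ring neighbour C4 carries H4. The selenium carries a methyl group and O8. H4-O8 forms, H4-C4 breaks and C9-Se5 breaks, while C4-C9 rises to a double bond and Se5-O8 drops to a single bond. The selenium leaves with its methyl group, O8 and H4 as one small molecule, and the ring stays behind as an alkene.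

The forecaster pictured the oxygen on selenium reaching over for H4 while C9-Se5 let go. It reasoned that a single event would cover all of this. The forecaster reasoned that the fully substituted C9 would hold its selenium weakly. It expected C9 to gain from flattening toward an alkene carbon. The forecaster judged the ring alkene to be a comfortable product. It thought the polarized selenium-oxygen bond would make the oxygen a good internal base. It expected the hydrogen transfer to be well set up geometrically. The forecaster assumed the methoxymethyl arm would only push the same way through its size. The forecaster concluded that this elimination should be an easy one. For the geometry, the forecaster pictured the hydrogen roughly midway between C4 and O8. It expected H4-C4 to be stretched well beyond its normal length and H4-O8 to be substantially formed. It reasoned that bond breaking and bond making would be balanced, and it expected a central transition state.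

Now to the calculation. The saddle point has a single imaginary frequency of 831i cm-1 and an angle H4-C4-C9-Se5 of -8° at the transition state. Of the stretching of the three forming and breaking bonds in the imaginary mode, H4-O8 makes up 57%, and of the stretching of the three forming and breaking bonds in the imaginary mode, H4-C4 makes up 42%.

What does the hydrogen's old bond look like at the top of the path? The optimised reactant has H4-C4 at 1.10 Å at the reactant end of the path, and the saddle point has H4-C4 at 1.27 Å at the transition state. The forecast of 1.35 Å for H4-C4 came out 0.08 Å too long, which counts as a hit.

The oxygen side comes next. Read from the far end of the path, the new bond has H4-O8 at 0.98 Å at the product end of the path, and the saddle point has H4-O8 at 1.34 Å at the transition state. The forecast of 1.30 Å for H4-O8 came out 0.04 Å too short, which counts as a hit.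

And the bond to selenium, which has to go as well? Its pair of values is C9-Se5 at 2.09 Å at the reactant end of the path and C9-Se5 at 2.54 Å at the transition state.

Lengths alone leave open how far each bond has come. The charges are IAO charges and the bond orders are of Wiberg's kind, in the IAO basis, at B3LYP-D3(BJ)/def2-SVP. The saddle point carries H4-C4 with a bond order of 0.54 at the transition state and H4-O8 with a bond order of 0.35. Beside them stand C9-Se5 with a bond order of 0.40 and C4-C9 with a bond order of 1.28. On average the three forming and breaking bonds stand at 44% of their change in bond order. The calculation also has a synchronicity of 0.97 at the transition state. On the look of the saddle point, the blind forecast that the transition state would be central holds: the saddle point is central. Along the path the bonds change in one stage.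

What happens to the charge on the selenium and its oxygen? Selenium starts with 1.04 e on Se5 at the reactant end of the path and reaches 0.69 e on Se5 at the transition state. Oxygen starts with -0.87 e on O8 at the reactant end of the path and reaches -0.72 e on O8 at the transition state.

That leaves the energy, the figure a chemist asks about when planning a reaction. What follows is electronic energy at ωB97M-V/def2-TZVP on geometries from B3LYP-D3(BJ)/def2-SVP in the gas phase, with each barrier counted from the reactant at its lowest located minimum, wherever nothing else is named. Between the two sides of the drawing stands a 1.4 kcal/mol reaction energy at ωB97M-V/def2-TZVP//B3LYP-D3(BJ)/def2-SVP in the gas phase, in electronic energy, between the separate, relaxed molecules of the two sides. The climb comes out as a 29.5 kcal/mol barrier at ωB97M-V/def2-TZVP//B3LYP-D3(BJ)/def2-SVP in the gas phase, in electronic energy, above the reactant at its lowest located minimum. The blind forecast of 18.0 kcal/mol for the barrier in electronic energy above the reactant at its lowest located minimum at ωB97M-V/def2-TZVP//B3LYP-D3(BJ)/def2-SVP in the gas phase came out 11.5 kcal/mol too low.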